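How far along its path does the saddle point lie in `C[B:4](C)[CH2:7][C:6](c1cccc(C#N)c1)=[O:9]>>C[B:4](C)[O:9][C:6](c1cccc(C#N)c1)=[CH2:7]`, and does this step go with the others of its class?

Take the bonds that have to be made and broken, reading the labels on both sides of the arrow. B4-O9 forms and B4-C7 breaks. C7-C6 rises to a double bond, and C6-O9 drops to a single bond. That makes one new bond, one lost bond and two bonds that change their order, all among the four atoms B4, C7, C6 and O9.

Now put molecules to those labels. The reactant is `CB(C)CC(=O)c1cccc(C#N)c1` and the product is `C=C(OB(C)C)c1cccc(C#N)c1`. As drawn, from left to right, this step is a 1,3-shift of boron from carbon to oxygen in an alpha-boryl ketone.

Let us walk along the reactant atom by atom. B4 is a boron with three neighbours: it carries two methyl groups, and its third bond goes to C7. C7 is a methylene carbon with two hydrogens, and it links B4 to C6. C6 is the carbonyl carbon, double-bonded to O9, and its remaining bond goes to an aryl ring. That ring is a phenyl ring with a cyano group in the meta position relative to C6. The four reacting atoms are therefore linked in an open chain, with B4 at one end and O9 at the other.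

Now walk along the product in the same way. B4 still carries its two methyl groups, and its third bond now goes to O9. O9 links B4 to C6. C6 keeps the aryl ring and is double-bonded to C7, which is now a methylene end with its two hydrogens. Boron has three neighbours on both sides of the arrow, and neither side bears a formal charge. The product is an isomer of the reactant. The methyl groups, the phenyl ring and the cyano group are drawn alike on both sides. What changes its place is the boron with its two methyl groups: it is bonded to C7 on the left and to O9 on the right.

Energies are electronic, at B3LYP-D3(BJ)/def2-SVP in the gas phase, counted from the minimum at the reactant end of the path; how far a bond has come means the share made of its change in Wiberg bond order between the path's two ends. The step has a barrier of 8.8 kcal/mol and a reaction energy of -18.4 kcal/mol. The saddle point in numbers: B4-O9 1.57 Å (bond order 0.71) and B4-C7 1.88 Å (bond order 0.55). 50%: so far, on the mean, the two forming and breaking bonds have come at the saddle point; over 59 steps of the class, computed alike, the median is 52%, and the middle eight tenths run from 49% to 54%: this step lies at the lower edge of that span, within a point of its end. These steps split at their median reaction energy, -13.4 kcal/mol: the more downhill half has its saddle points at a median of 51%, the other half at 52%: within a point of each other: in this class the two halves do not part; this step is of the more downhill half. Three classes, computed alike and ordered by their median reaction energies, each with that median and, behind it, the median of how far the bonds have come at its saddle points: 229 steps of the kind a 1,3-dipolar cycloaddition of a nitrone to an alkyne: -43.2 kcal/mol, 31%; this step's own class, 59 steps: -13.4 kcal/mol, 52%; 76 steps of the kind a 1,3-dipolar cycloaddition of nitrous oxide to an alkene: +0.9 kcal/mol, 42%. In 51 of every 100 steps of this step's class the bond that stands in B4-O9's place is further along at the saddle point than the one in B4-C7's, in 0 the other way round; in 49 the two are level or no call can be made; in this step B4-O9 is the further along. A next step of this step's class has 3 points to allow for around the class's median: eight of ten or more of its steps keep within that. At the more reliable ωB97M-V/def2-TZVP the median reaction energy for the 1,3-dipolar cycloaddition of nitrous oxide to an alkene would be about -5 kcal/mol in place of +0.9 kcal/mol, so over half of the steps counted for it are downhill, not uphill.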